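`N#CC[N:3]=[N+:2]=[N-:9].COC(=O)c1ccc([C:6]#[CH:4])cc1`

Two bonds have to be made, N3-C6 and N9-C4, in the reaction `N#CC[N:3]=[N+:2]=[N-:9].COC(=O)c1ccc([C:6]#[CH:4])cc1>>COC(=O)c1ccc(-[c:6]2[n:3](CC#N)[n:2][n:9][cH:4]2)cc1`. No bond is drawn as breaking. As drawn, from left to right, this step is a 1,3-dipolar cycloaddition of an azide to an alkyne. N3 carries the methylene that bears the cyano group, N2 stands in the middle of the azide, and N9 is its free end. C6 is the alkyne carbon on the benzene ring with the ester group, and C4 is the alkyne carbon that bears hydrogen. The product holds a five-membered ring of three nitrogen and two carbon atoms. In that ring, C6 carries the benzene ring and N3 the methylene.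

The saddle point of this step and the minima on both sides were optimised at B3LYP-D3(BJ)/def2-SVP; every other level here is a single point on those structures. What does each change of level do to the barrier? How high is the barrier at each level? And what reaction energy lies between the two sides? The level is B3LYP-D3(BJ)/def2-SVP in the gas phase, the energies are given in electronic energy and a barrier is counted from the separated molecules, unless something else is named.

Of the three single points, B3LYP/6-31G(d) comes first, then PBE0-D3(BJ)/def2-SVP, then PBE0-D3(BJ)/def2-TZVP: one functional, then another with one basis set and then the next. For the opening single point, in electronic energy in the gas phase, the change from B3LYP-D3(BJ)/def2-SVP to B3LYP/6-31G(d)//B3LYP-D3(BJ)/def2-SVP raises the barrier, counted from the separated molecules, by 6.6 kcal/mol. For the next, in electronic energy in the gas phase, the change from B3LYP-D3(BJ)/def2-SVP to PBE0-D3(BJ)/def2-SVP//B3LYP-D3(BJ)/def2-SVP moves the barrier, counted from the separated molecules, by 0.1 kcal/mol: the two values count as about the same. For the closing one, in electronic energy in the gas phase, the change from B3LYP-D3(BJ)/def2-SVP to PBE0-D3(BJ)/def2-TZVP//B3LYP-D3(BJ)/def2-SVP raises the barrier, counted from the separated molecules, by 3.1 kcal/mol.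

The barriers themselves stand in the same order. The reference for these shifts is a barrier of 11.4 kcal/mol above the separated molecules, in electronic energy at B3LYP-D3(BJ)/def2-SVP in the gas phase. The opening single point assigns the saddle point a barrier of 18.0 kcal/mol above the separated molecules, in electronic energy at B3LYP/6-31G(d)//B3LYP-D3(BJ)/def2-SVP in the gas phase. The next assigns it a barrier of 11.3 kcal/mol above the separated molecules, in electronic energy at PBE0-D3(BJ)/def2-SVP//B3LYP-D3(BJ)/def2-SVP in the gas phase. The closing one assigns it a barrier of 14.5 kcal/mol above the separated molecules, in electronic energy at PBE0-D3(BJ)/def2-TZVP//B3LYP-D3(BJ)/def2-SVP in the gas phase.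

Now the two sides of the drawn reaction. The level of the geometry places between them a -73.6 kcal/mol reaction energy between the separate, relaxed molecules of the two sides, in electronic energy at B3LYP-D3(BJ)/def2-SVP in the gas phase. The opening single point places a -67.6 kcal/mol reaction energy between the separate, relaxed molecules of the two sides, in electronic energy at B3LYP/6-31G(d)//B3LYP-D3(BJ)/def2-SVP in the gas phase. The next places a -82.9 kcal/mol reaction energy between the separate, relaxed molecules of the two sides, in electronic energy at PBE0-D3(BJ)/def2-SVP//B3LYP-D3(BJ)/def2-SVP in the gas phase. The closing one places a -76.3 kcal/mol reaction energy between the separate, relaxed molecules of the two sides, in electronic energy at PBE0-D3(BJ)/def2-TZVP//B3LYP-D3(BJ)/def2-SVP in the gas phase. Outside that comparison, ωB97M-V/def2-TZVP, which benchmarks usually find more accurate, gives this step a barrier of 17.3 kcal/mol and a reaction energy of -73.2 kcal/mol on the same geometries.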